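`[CH:5]1C[C@@H]2[C@@](C)([CH:2][C:4]=1C(O)=O)CCCC2(C)C.c1c(S([CH:1]=[CH2:3])(=O)=O)cccc1`

What barrier and what C2-C3 distance at the transition state belong to the step `[CH:5]1C[C@@H]2[C@@](C)([CH:2][C:4]=1C(O)=O)CCCC2(C)C.c1c(S([CH:1]=[CH2:3])(=O)=O)cccc1>>[CH:5]1=[C:4](C(=O)O)[C@@H:2]([CH2:3][CH:1]S(=O)(=O)c2ccccc2)[C@]2(C)[C@H](C(C)(CCC2)C)C1`?

The forecaster reasoned that the radical at C2 was allylic because C2 was conjugated through C4 to C5. It judged that this radical would be less reactive than an alkyl type.

What happens here is an addition of a carbon radical to an alkene bearing an acceptor group.

In the substrate, C4 carries the carboxylic acid and lies between C2 and C5. In the phenyl vinyl sulfone, C1 carries the sulfonyl group and C3 is the terminal carbon. As drawn, C2-C3 forms, C3-C1 becomes a single bond, and the radical centre stands on C1 in the product.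

The forecaster argued that bonding at C2 would sacrifice the delocalisation of the radical. It expected a moderately exothermic addition and a barrier raised relative to that of a simple secondary alkyl radical. It reasoned that the quaternary carbon with the angular methyl group beside C2 would hinder the approach of the vinyl sulfone. Attack at the unsubstituted C3 should be favourable. The sulfonyl group should lower the acceptor orbital of the alkene and stabilise the developing radical at C1. The carboxyl group should make the allyl radical less nucleophilic and limit any polar assistance. The forecaster also reasoned that attractions between the bound partners would be partly lost at the transition state. It assumed that contacts between the acid and sulfonyl groups might be among them, and it expected this loss to raise the apparent barrier. Because the radical was stabilised, it expected a transition state somewhat later than for a reactive alkyl radical, with a long forming bond C2-C3.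

Behind the coordinates and energies stands a neural network potential, OrbMol v2. The zero is the two partners' complex, with gas-phase electronic energy.

This addition has a barrier that comes to 15.7 kcal/mol; the blind guess of 15.0 kcal/mol for the barrier was 0.7 kcal/mol too low. Its overall balance is a reaction energy that comes to -7.1 kcal/mol between the path's two minima. The barrier is counted from a single conformer and arrangement of the partners, and a lower one may exist.

Now the geometry around the new bond. On the side of the phenyl vinyl sulfone, the computation finds C3-C1 at 1.32 Å at the reactant end, C3-C1 at 1.37 Å in the transition structure and C3-C1 at 1.48 Å at the product end. The substrate answers with C4-C2 of length 1.38 Å at the reactant end, C4-C2 at 1.45 Å at the transition state and C4-C2 at 1.51 Å at the product end of the path. The other bond at C4 runs through C5-C4 at 1.38 Å at the path's reactant end, C5-C4 at 1.35 Å at the transition state and C5-C4 at 1.33 Å at the path's end.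

The new bond appears as C2-C3 at 1.57 Å at the path's end. The geometry asked about is C2-C3 at 2.13 Å in the transition state; the guess of 2.24 Å for C2-C3 turned out 0.11 Å too long. The potential imitates ωB97M-V with def2-TZVPD.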